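`[CH2:6]=[NH+:1][CH2-:7].Fc1c(F)c(F)c([C:2]#[CH:9])c(F)c1F`

Five atoms make up the ring in which the bonds change: C6, N1 and C7 on one partner, C2 and C9 on the other. The reaction as drawn is `[CH2:6]=[NH+:1][CH2-:7].Fc1c(F)c(F)c([C:2]#[CH:9])c(F)c1F>>Fc1c(F)c(F)c([C:2]2=[CH:9][CH2:6][NH:1][CH2:7]2)c(F)c1F`. The step drawn here, read from left to right, is a 1,3-dipolar cycloaddition of an azomethine ylide to an alkyne.

Take the left side of the drawing atom by atom, as you would at the board. In `[CH2:6]=[NH+:1][CH2-:7]` the nitrogen N1 stands in the middle of a three-atom chain, with a methylene end on each side. C6 is joined to N1 by a double bond, and N1 carries the formal positive charge. C7 is joined to N1 by a single bond and carries the formal negative charge. In `[CH:9]#[C:2]c1c(F)c(F)c(F)c(F)c1F` the carbons C2 and C9 share a triple bond. C2 carries the benzene ring with its five fluorines, and C9 carries a hydrogen.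

Now the right side. The drawn product `Fc1c(F)c(F)c([C:2]2=[CH:9][CH2:6][NH:1][CH2:7]2)c(F)c1F` holds a five-membered ring with one nitrogen and no formal charges. The labels say which end meets which carbon: C6 goes to C9, and C7 goes to C2, the carbon with the fluorinated ring. Two bonds form, C6-C9 and C7-C2. C6-N1 drops to a single bond. C9-C2 is drawn triple on the left and double on the right. N1 has its hydrogen on both sides of the drawing.

The drawing ends there, and the energies remain open. For what comes next, energies are given in electronic energy at B3LYP-D3(BJ)/def2-SVP in the gas phase, unless something else is named, and a barrier is counted from the complex of the two partners. In the same way, by bond order is meant the Wiberg bond order in the IAO basis, by charge the IAO charge. Along the path the bonds change in one stage.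

Where on the way from the two partners to the ring does the transition state lie? The transition state comes at 17% of the stretch of the path in which the bonds change. And how far have the bond changes come at that point? Judged by how far the bond changes have come at the transition state, 14% on average (under 40% early, over 60% late), the transition state is early; the per cent of the stretch says where it lies on the way, which is another measure.

What does it cost to reach that saddle point? The calculation gives a barrier of 1.3 kcal/mol in electronic energy above the complex of the two partners at B3LYP-D3(BJ)/def2-SVP in the gas phase. Beside it stands a barrier of 2.3 kcal/mol in electronic energy above the complex of the two partners at ωB97M-V/def2-TZVP//B3LYP-D3(BJ)/def2-SVP in the gas phase.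

The atoms to look at now are C6 and C9, and C7 and C2. At 17% of the stretch of the path in which the bonds change the electronic energy at B3LYP-D3(BJ)/def2-SVP in the gas phase is 1.3 kcal/mol above the complex of the two partners, with C6-C9 at 2.46 Å (bond order 0.21), C7-C2 at 2.68 Å (0.13).

Then back to C6-C9 and C7-C2, the two new bonds. At 100% of that stretch the energy is -65.0 kcal/mol, with C6-C9 at 1.55 Å (bond order 0.99), C7-C2 at 1.63 Å (0.92).

At 100% of that stretch the path is not yet at its end: the energy there lies 13.9 kcal/mol above the minimum at the product end of the path. The calculation puts down a reaction energy in electronic energy between the minima at the two ends of the path at B3LYP-D3(BJ)/def2-SVP in the gas phase that comes to -78.9 kcal/mol.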